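Where on its path does the saddle point of this step lie, and how does that stand among the steps of its class?

The ring of atoms in which the bonds change is the place to begin, and the reaction as drawn shows its members: `CC(=O)[C:4]#[N+:5][N-:1]C.C1C[C:7](=[O:2])C1>>CC(=O)[C:4]1=[N:5][N:1](C)[C:7]2(CCC2)[O:2]1`. At the saddle point the reacting atoms C4, N5, N1, C7 and O2 form a ring of five atoms. As drawn, from left to right, this step is a 1,3-dipolar cycloaddition of a nitrile imine to a carbonyl group.

Let us walk round those atoms slowly, one molecule at a time. In `C[N-:1][N+:5]#[C:4]C(C)=O` the chain of reacting atoms runs C4, N5, N1. C4 and N5 are joined by a triple bond, and N5 and N1 by a single bond. N5 carries a formal positive charge and N1 a formal negative charge. Each end of this chain carries one group: C4 bears an acetyl group, attached through its carbonyl carbon, and N1 bears a methyl group. N5, the middle atom, bears nothing beyond its two neighbours in the chain.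

The partner, `[O:2]=[C:7]1CCC1`, is cyclobutanone. It brings two reacting atoms, C7 and O2, joined by a double bond. C7 is a member of the four-membered ring, and its two neighbours there are methylene carbons. O2 is terminal, bonded to C7 alone.

Now read across the arrow to `CC(=O)[C:4]1=[N:5][N:1](C)[C:7]2(CCC2)[O:2]1`. Two bonds form: C4-O2 and N1-C7. O2-C7 drops to a single bond. C4-N5, a triple bond on the left, is a double bond on the right. N1-N5 is drawn single on both sides, and the formal charges on N5 and N1 are gone from the product.

Look at what each atom holds on the right. C4 is bonded to O2, N5 and the acetyl carbon. N1 holds N5, its methyl group and C7. C7 holds O2, N1 and the two methylene carbons, so it belongs to the new ring and to the four-membered ring at once, as a spiro centre. The acetyl group and the methyl group come through as drawn on the left.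

A bond's progress is the share made of its change in Wiberg bond order from end to end of the path; the energies, electronic, in the gas phase, at B3LYP-D3(BJ)/def2-SVP, count from the complex of the two partners. 12.4 kcal/mol is the barrier, -37.8 kcal/mol the reaction energy. The saddle point in numbers: C4-O2 2.04 Å (bond order 0.26) and N1-C7 2.19 Å (bond order 0.28). The 54 steps of its class, computed alike, have a median of 26% for how far the two forming bonds have come at the saddle point, and eight of ten lie between 25% and 29%; here it is 27% on the mean: this step lies inside that span. These steps split at their median reaction energy, -42.9 kcal/mol: the more downhill half has its saddle points at a median of 26%, the other half at 27%: within a point of each other: in this class the two halves do not part; this step is of the less downhill half. Its class beside two others computed alike, in the order of their median reaction energies; each gives that median and the median of how far the bonds have come at the saddle points: this step's class, 54 steps: -42.9 kcal/mol, 26%; a concerted [3,3] rearrangement of an O-allylic thiono compound to the S-allylic thiolo compound, 38 steps: -10.3 kcal/mol, 43%; an electrocyclic ring opening of a cyclobutene, 210 steps: -9.5 kcal/mol, 45%. Within 3 points of the median of this step's class: there lie eight of ten or more of its steps, and so much a next step of the class has to allow for.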